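On seeing `CC[N+:2](=[CH2:7])[O-:5].FC(F)[C:8]1=[CH:9]CCC1>>CC[N:2]1[CH2:7][C@@:8]2(C(F)F)CCC[C@H:9]2[O:5]1`, the forecaster thought about which of the two new bonds would run ahead.

As drawn, from left to right, this step is a 1,3-dipolar cycloaddition of a nitrone to an alkene. The group on the reacting carbon of the ring sits under the dipole's middle atom, and the ring that holds the reacting double bond points away from that atom.

Which atoms meet which? Partner A is `[CH2:7]=[N+:2]([O-:5])CC`, which bears N2, O5 and C7, and partner B is `FC(F)[C:8]1=[CH:9]CCC1`, which bears C8 and C9. In partner A, N2 carries the ethyl group and stands between C7, the methylene end, and O5, the oxygen end. In partner B, C8 and C9 are joined by the double bond of a ring of five carbons. C8 carries the difluoromethyl group and C9 carries one hydrogen. Two bonds form, C7-C8 and O5-C9, and they close a new ring of five atoms: N2, C7, C8, C9 and O5. C8-C9 drops to a single bond, and C7-N2 drops to a single bond. O5 ends up bonded to both N2 and C9, and C7 to both N2 and C8. The product is `CC[N:2]1[CH2:7][C@@:8]2(C(F)F)CCC[C@H:9]2[O:5]1`, in which the new ring and the old ring share C8 and C9.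

How should the work be shared between the two ends? C8 bears no hydrogen, and it becomes a quaternary centre in the product. The forecaster reasoned that building a carbon-carbon bond at that carbon would be costly. It expected C7-C8 to be clearly the longer of the two new bonds at the transition state, with O5-C9 the more advanced. The forecaster judged that the difluoromethyl group would do little to shorten C7-C8 against that cost.

How far along should the transition state stand? The forecaster concluded that it would be central.

And how high should the barrier be? The forecaster judged that a trisubstituted cyclic alkene and a new quaternary centre would push it up. It assumed that the ring fusion would add no penalty. It reasoned that counting from the complex of the two partners would add a little to the height.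

What does the saddle point look like? The calculation finds a single imaginary frequency of 376i cm-1, and in that motion, of the stretching of the two forming bonds in the imaginary mode, C7-C8 makes up 63%. At the carbon end the optimised structure has C7-C8 at 2.20 Å at the transition state. The forecast of 2.32 Å for C7-C8 turned out 0.12 Å too long, which counts as a hit. At the oxygen end the structure shows O5-C9 at 2.08 Å. The forecast of 2.05 Å for O5-C9 turned out 0.03 Å too short, which counts as a hit. The finished ring has C7-C8 at 1.56 Å at the product end of the path and O5-C9 at 1.44 Å.

Next come the bonds themselves. The charges are IAO charges and the bond orders are of Wiberg's kind, in the IAO basis, at B3LYP-D3(BJ)/def2-SVP. How far have the two new bonds come at the saddle point? The bond order of C7-C8 at the transition state, 0.37, and that of O5-C9, 0.36, are about the same. The two forming bonds have made 38% of their change in bond order on average at the transition state, and C7-C8 and O5-C9 are about equally far along at the transition state. The step has a synchronicity of 0.99 at the transition state. Among the bonds already in place there are a bond order of 1.39 for C7-N2 at the transition state, a bond order of 1.44 for C8-C9 and a bond order of 1.21 for N2-O5. Along the path the bonds change in one stage. The blind forecast that the transition state would be central does not hold: the transition state is early.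

What happens to the charges on the four reacting atoms? At the carbon end of partner A the path runs from -0.26 e on C7 at the reactant end of the path to -0.19 e on C7 at the transition state. At its oxygen end the path runs from -0.52 e on O5 at the reactant end of the path to -0.44 e on O5 at the transition state. On partner B, the ring carbon with the group goes from -0.06 e on C8 at the reactant end of the path to -0.09 e on C8 at the transition state. Its neighbour goes from -0.11 e on C9 at the reactant end of the path to -0.06 e on C9 at the transition state.

Which pairing of frontier orbitals has the narrower gap? Partner A has the HOMO of partner A at -6.1 eV at B3LYP-D3(BJ)/def2-SVP and the LUMO of partner A at -0.7 eV at B3LYP-D3(BJ)/def2-SVP. Partner B has the HOMO of partner B at -7.0 eV at B3LYP-D3(BJ)/def2-SVP and the LUMO of partner B at -0.1 eV at B3LYP-D3(BJ)/def2-SVP. The gap from the HOMO of partner B to the LUMO of partner A at B3LYP-D3(BJ)/def2-SVP, 6.3 eV, is larger than the gap from the HOMO of partner A to the LUMO of partner B at B3LYP-D3(BJ)/def2-SVP, 6.0 eV.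

What does the approach cost? Here the level is ωB97X-D/def2-TZVP//B3LYP-D3(BJ)/def2-SVP in the gas phase, energies are told in electronic energy and a barrier is measured from the complex of the two partners, save where something else is named. Shaping the partners has its price: the electronic distortion energy of partner A at B3LYP-D3(BJ)/def2-SVP in the gas phase, 13.2 kcal/mol, is larger than that of partner B, 10.6 kcal/mol. The two shaped partners meet with an electronic interaction energy of -22.6 kcal/mol between the two distorted partners at the transition state at B3LYP-D3(BJ)/def2-SVP in the gas phase. The closing of the ring comes with a -27.3 kcal/mol reaction energy at ωB97X-D/def2-TZVP//B3LYP-D3(BJ)/def2-SVP in the gas phase, in electronic energy, between the minima at the two ends of the path.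

How high is the barrier? In the calculation, level after level on the same structures (the saddle point and the minima on both sides, from B3LYP-D3(BJ)/def2-SVP), the barrier in electronic energy above the complex of the two partners in the gas phase reads 11.7 kcal/mol at B3LYP-D3(BJ)/def2-SVP, 11.8 kcal/mol at B3LYP-D3(BJ)/6-31G(d), 14.5 kcal/mol at M06-2X/6-311+G(d,p), 12.5 kcal/mol at PBE0-D3(BJ)/def2-TZVP and 17.4 kcal/mol at ωB97X-D/def2-TZVP. The blind forecast of 18.0 kcal/mol for the barrier in electronic energy above the complex of the two partners at ωB97X-D/def2-TZVP//B3LYP-D3(BJ)/def2-SVP in the gas phase turned out 0.6 kcal/mol too high, which counts as a hit.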